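`C[C:8]1(C)[C:3](=O)[O:2][C@@H:1]1c1ccoc1>>C[C:8](C)=[CH:1]c1ccoc1.O=[C:3]=[O:2]`

`C[C:8]1(C)[C:3](=O)[O:2][C@H:1]1c1ccc(Br)cc1>>C[C:8](C)=[CH:1]c1ccc(Br)cc1.O=[C:3]=[O:2]`

Read from left to right, both reactions drawn here are of one class: each is a loss of carbon dioxide from a beta-lactone ([2+2] cycloreversion to an alkene).

The group on C1 is the single change between the two structures: in the 3-furyl member it is a furan ring, joined through a carbon that is not bonded to the furan oxygen, and in the 4-bromophenyl member it is a benzene ring with bromine on the carbon opposite the point of attachment. Each reactant holds a four-membered ring of three carbons and one oxygen. Going round that ring, C1 carries the varied group and a hydrogen, O2 is the ring oxygen, C3 is the carbonyl carbon with its double-bonded oxygen outside the ring, and C8 carries two methyl groups. In both reactions C8-C3 breaks and C1-O2 breaks, and no new bond joins atoms that were apart. C8-C1 rises to a double bond, and O2-C3 rises to a double bond. The varied group therefore sits directly on a reacting atom, one that gives up its bond to O2. The products are carbon dioxide, built from C3, O2 and the carbonyl oxygen, and an alkene with the two methyl groups at one end, C8, and the hydrogen and the varied group at the other end, C1.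

The barriers are given in electronic energy, in the gas phase; either member's barrier starts from the reactant at its lowest located minimum; no lower barrier is named where the two lie within 1.0 kcal/mol; each structure is the one optimised at B3LYP-D3(BJ)/def2-SVP, whatever the level of its energy.

At B3LYP/def2-SVP the barrier is 33.4 kcal/mol for the 3-furyl member and 37.7 kcal/mol for the 4-bromophenyl member, a gap of 4.3 kcal/mol with the 3-furyl member as the lower.

For the 3-furyl member the barrier at B3LYP-D3(BJ)/def2-SVP is 32.6 kcal/mol, for the 4-bromophenyl member it is 37.0 kcal/mol, a gap of 4.4 kcal/mol with the 3-furyl member as the lower.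

Between B3LYP/def2-SVP and B3LYP-D3(BJ)/def2-SVP the two barriers move by -0.8 kcal/mol (the 3-furyl member) and -0.7 kcal/mol (the 4-bromophenyl member); taken as the 4-bromophenyl member's barrier less the 3-furyl member's, the gap is +4.3 kcal/mol at B3LYP/def2-SVP and +4.4 kcal/mol at B3LYP-D3(BJ)/def2-SVP, a move of 0.1 kcal/mol.

Across 196 counted pairs of 106 reactions in this class, a gap moves by 0.2 kcal/mol in the median where a barrier moves by 0.7 kcal/mol (sizes alone), and by 0.4 kcal/mol or less in eight pairs of ten; among the 147 pairs with a called gap at B3LYP/def2-SVP the order is the same at B3LYP-D3(BJ)/def2-SVP for 144, the other way round for none and too close to call for 3; this pair is one of those counted.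

With a further pair of the class in view, the gap at B3LYP-D3(BJ)/def2-SVP is usually found within 0.4 kcal/mol of the gap at B3LYP/def2-SVP; the barriers themselves move at least twice as far: 0.7 kcal/mol in the median against 0.2 kcal/mol; how true either level is lies outside these numbers.

For this pair the gap's move is 0.1 kcal/mol: within the 0.4 kcal/mol that covers eight cases of ten; the order of the two holds, with the 3-furyl member the lower at B3LYP/def2-SVP as at B3LYP-D3(BJ)/def2-SVP.

How often such an estimate holds was counted on some computed cases of the class; for further cases it may hold less often.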